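The bonds to be made and broken are named by the atom labels in `C=N[CH:3]=[CH2:9].C[CH2:6][CH:8]=O>>C=N[CH:3]([CH2:9][CH:8]=O)[CH2:6]C`. Two carbon-carbon bonds form, a carbon-carbon bond breaks and a carbon-carbon double bond becomes a single bond: this step and the other members of its class, steps that start from two molecules, taken from a public data set and computed anew, share this pattern of bonds. The sorting looks at the changing bonds and at which of them share an atom, at nothing beyond in the molecules; the members hold up to 10 non-hydrogen atoms. One molecule, `C=N[CH:3]=[CH2:9]`, is an imine whose nitrogen bears a methylene group through its double bond and a vinyl group through its single bond. The vinyl group consists of C3 and C9: C3 is bonded to the nitrogen and bears one hydrogen, and C9 is the terminal carbon and bears two hydrogens. The other molecule, `C[CH2:6][CH:8]=O`, is propanal. Its C8 is the aldehyde carbon, bearing one hydrogen and the doubly bonded oxygen, and its C6 bears two hydrogens and the methyl group of the chain. All four reacting atoms are carbon, C3 and C9 from one molecule and C6 and C8 from the other. Neither molecule carries a formal charge. The single bond C6-C8, which joins the aldehyde carbon to the rest of the chain, breaks. C6 forms a new bond to C3, C8 forms a new bond to C9, and C3-C9 drops to a single bond. At the saddle point the reacting atoms C3, C9, C8 and C6 form a ring of four atoms. In the product, `C=N[CH:3]([CH2:9][CH:8]=O)[CH2:6]C`, C3 bears an ethyl group through the new bond to C6, and C9 bears the aldehyde group through the new bond to C8. Measured from the separated molecules, the two barriers share one level, B3LYP-D3(BJ)/def2-SVP, which also gave geometries and harmonic frequencies; each gas counts as ideal, 1 atm, 298.15 K; in this class two molecules meet at the saddle point. A free energy of activation holds more than the electronic barrier: the changes in zero-point energy and thermal enthalpy, and the entropy change times minus the temperature. In electronic energy the barrier is 66.7 kcal/mol, in free energy 79.2 kcal/mol: this step's correction comes to +12.5 kcal/mol. Two molecules become one unit at the saddle point, so free motion turns into vibration: the entropy term alone comes to +12.6 kcal/mol. 186 steps of the class are counted: their median correction is +13.8 kcal/mol, and four of five run from +12.2 kcal/mol to +15.2 kcal/mol; this step's correction lies inside that range. For a further step of the class: its electronic barrier plus 13.8 kcal/mol, margin 1.6 kcal/mol: enough in at least four of five counted steps. The rule's answer for this step is 80.5 kcal/mol, the calculated barrier 79.2 kcal/mol; they part by 1.3 kcal/mol: inside the margin.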